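Take the groups at the reacting atoms as they are drawn in this step: `C[C:2](=O)[O:3]/[C:5](C)=[N:8]/c1ccccc1F>>C[C:2](=O)[N:8](c1ccccc1F)[C:5](C)=[O:3]`. The step drawn here, read from left to right, is a Mumm rearrangement. What do you see on the left? C2 is the carbonyl carbon of an acetyl group, and its single bond runs to O3. O3 links that acetyl group to C5, which carries a methyl group and a double bond to N8. And N8? It bears a phenyl ring with a fluorine on the ring carbon next to the point of attachment. The molecule on the left is an isoimide, with two carbon atoms, C2 and C5, flanking O3. What do you see on the right? An imide: N8 holds three carbons, namely C2, C5 and the ring carbon, and two acetyl groups sit on it. Which bonds change? C2 passes from O3 to N8: N8-C2 forms and O3-C2 breaks. At C5, C5-O3 rises to a double bond and C5-N8 drops to a single bond. A barrier is counted from the reactant at its lowest located minimum; no structure was relaxed in a solvent model: each such model acts on the gas-phase geometries as they are; barriers are told in electronic energy, at B3LYP-D3(BJ)/def2-SVP. This step's barrier is 16.1 kcal/mol in a conductor-like polarizable continuum model of acetonitrile and 15.7 kcal/mol in the SMD (solvation model based on density) continuum model of acetonitrile, and the shift is -0.4 kcal/mol. Across the 155 steps counted in this class, a median shift of -0.5 kcal/mol is found, and a span of -0.8 kcal/mol to -0.3 kcal/mol for eight of ten; this step, itself counted, lies within that span. For a further step that belongs to this class, take 0.5 kcal/mol off the value in the conductor-like model of acetonitrile, and the result estimates that step's barrier in the SMD model of acetonitrile; the margin on that is 0.3 kcal/mol (so far does the span reach from its median); such a margin leaves each model's own error aside; at 0.3 kcal/mol the margin is over half of the median's 0.5 kcal/mol: the rule says which way the barrier shifts rather than how far. Carried out on this step, the rule gives 16.1 kcal/mol less 0.5 kcal/mol, that is 15.6 kcal/mol; the barrier computed in the SMD model of acetonitrile is 15.7 kcal/mol, a distance of 0.1 kcal/mol, inside the margin; had nothing been taken off, 0.4 kcal/mol would lie between the two.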